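The bonds to settle in `C[C:9]1=[C:2](C(F)F)[CH2:4]S[CH2:8]1>>C[c:9]1[c:2](C(F)F)[cH:4]s[cH:8]1.[H][H]`: H4-H8 forms, H4-C4 breaks, C8-H8 breaks. The step drawn here, read from left to right, is a loss of dihydrogen from a five-membered ring (a 1,4-elimination across the ring). I read the left side. The ring has five members: C4, C2, C9, C8 and the sulfur. C4 and C8 are both bonded to the sulfur, and each carries one of the hydrogens that leave. C2 bears the difluoromethyl group. C9 bears the methyl group. C2-C9 is drawn double in the reactant. On the right side the ring keeps its five atoms, and C4-C2 and C9-C8 gain double-bond character. So H4 and H8 start on two different carbons and end up bonded to each other as dihydrogen.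

Now I fix the structures. The saddle point and the minima on both sides were optimised at B3LYP-D3(BJ)/def2-SVP, and every other level here is a single point on those structures. How far does the barrier differ from level to level? How high does it stand at each one? Unless something else is named, barriers are counted from the reactant at its lowest located minimum and given in electronic energy, in the gas phase, at B3LYP-D3(BJ)/def2-SVP.

I take the shifts before the barriers. With B3LYP-D3(BJ)/def2-SVP as the reference, B3LYP/6-31G(d)//B3LYP-D3(BJ)/def2-SVP gives a barrier, counted from the reactant at its lowest located minimum, that is 6.5 kcal/mol higher, in electronic energy in the gas phase. I turn to the next level with a shift to report. With B3LYP-D3(BJ)/def2-SVP as the reference, ωB97M-V/def2-TZVP//B3LYP-D3(BJ)/def2-SVP gives a barrier, counted from the reactant at its lowest located minimum, that is 3.2 kcal/mol higher, in electronic energy in the gas phase. One term inside the reference level remains to be looked at. At B3LYP-D3(BJ)/def2-SVP, in electronic energy, the D3(BJ) dispersion term lowers the barrier, counted from the reactant at its lowest located minimum, by 2.3 kcal/mol.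

Now the barriers themselves, in the same order. I start from the reference, where the step has a barrier that comes to 61.1 kcal/mol above the reactant at its lowest located minimum, in electronic energy at B3LYP-D3(BJ)/def2-SVP in the gas phase. Next I write down a barrier that comes to 67.6 kcal/mol above the reactant at its lowest located minimum, in electronic energy at B3LYP/6-31G(d)//B3LYP-D3(BJ)/def2-SVP in the gas phase. Beside it I set a barrier that comes to 63.4 kcal/mol above the reactant at its lowest located minimum, in electronic energy at B3LYP/def2-SVP//B3LYP-D3(BJ)/def2-SVP in the gas phase. I close this list with a barrier that comes to 64.3 kcal/mol above the reactant at its lowest located minimum, in electronic energy at ωB97M-V/def2-TZVP//B3LYP-D3(BJ)/def2-SVP in the gas phase.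

What does the step cost from end to end, with the dihydrogen gone? I begin with a 15.6 kcal/mol reaction energy between the separate, relaxed molecules of the two sides, in electronic energy at B3LYP-D3(BJ)/def2-SVP in the gas phase. Then I note a 16.5 kcal/mol reaction energy between the separate, relaxed molecules of the two sides, in electronic energy at B3LYP/6-31G(d)//B3LYP-D3(BJ)/def2-SVP in the gas phase. Beside that stands a 14.2 kcal/mol reaction energy between the separate, relaxed molecules of the two sides, in electronic energy at B3LYP/def2-SVP//B3LYP-D3(BJ)/def2-SVP in the gas phase. My last entry is a 16.3 kcal/mol reaction energy between the separate, relaxed molecules of the two sides, in electronic energy at ωB97M-V/def2-TZVP//B3LYP-D3(BJ)/def2-SVP in the gas phase.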